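`CC(=O)C[CH2:7][c:9]1[n:5][o:4][c:2](=O)[o:3]1>>CC(=O)C[CH2:7][N:5]=[C:9]=[O:3].O=[C:2]=[O:4]`

`O=[c:2]1[o:4][n:5][c:9]([CH2:7]CC(F)(F)F)[o:3]1>>O=[C:2]=[O:4].FC(F)(F)C[CH2:7][N:5]=[C:9]=[O:3]`

One class holds both reactions shown: taken from left to right as drawn, either one is a loss of carbon dioxide from a dioxazolone to an isocyanate (the Lossen type). The single change between the two structures is the group at the end of the side chain: the acetyl member carries an acetyl group there, the trifluoromethyl member a trifluoromethyl group. On the left-hand side of each reaction stands one molecule, a five-membered ring of C9, N5, O4, C2 and O3, with a carbonyl oxygen on C2 outside the ring and a chain of two methylene groups on C9, of which C7 is the one bonded to the ring. On the right-hand side stand two molecules: carbon dioxide, made up of C2, O4 and that carbonyl oxygen, and an isocyanate, in which N5 is bonded to C9, C9 to O3, and the side chain through C7 to N5. C7-N5 forms as the one new bond. C7-C9 breaks, N5-O4 breaks and C2-O3 breaks. C9-O3 rises to a double bond, and O4-C2 rises to a double bond. On both sides the changed group is bonded to the unlabelled methylene carbon next to C7, so one carbon lies between the group and C7. The next labelled atom beyond C7 is C9 on the left-hand side and N5 on the right-hand side. Two reaction energies within 1.0 kcal/mol of each other are too close to call; otherwise the more negative one is named as the lower; for both members the reaction energy is taken between the separate, relaxed molecules of the two sides, right-hand side less left-hand side; gas phase and electronic energy are common to the four reaction energies; reactants and products keep the structures optimised at B3LYP-D3(BJ)/def2-SVP, at whichever level their energy is computed. At M06-2X/def2-TZVP, -36.9 kcal/mol is computed as the reaction energy of the acetyl member, -38.0 kcal/mol as that of the trifluoromethyl member: a difference of 1.1 kcal/mol, and the trifluoromethyl member lies lower. The reaction energies at ωB97M-V/def2-TZVP are -35.4 kcal/mol (the acetyl member) and -36.2 kcal/mol (the trifluoromethyl member), 0.8 kcal/mol from each other: no lower member is named. The trifluoromethyl member's reaction energy less the acetyl member's equals the energy of an exchange on paper, in which the trifluoromethyl member's reaction runs forwards and the acetyl member's backwards. The step from M06-2X/def2-TZVP to ωB97M-V/def2-TZVP changes the reaction energy of the acetyl member by +1.5 kcal/mol and that of the trifluoromethyl member by +1.8 kcal/mol; the difference reads -1.1 kcal/mol at M06-2X/def2-TZVP and -0.8 kcal/mol at ωB97M-V/def2-TZVP and so changes by 0.3 kcal/mol. For this class the count runs over 269 pairs, which draw on 190 reactions: 0.1 kcal/mol is the median size of a difference's change, 1.6 kcal/mol that of a reaction energy's shift; in eight pairs out of ten the change is 0.3 kcal/mol or less; 112 pairs can be ranked at M06-2X/def2-TZVP, and at ωB97M-V/def2-TZVP the ranking is unchanged in 106, reversed in none and lost, as too close, in 6; that count includes this pair. Looking ahead to the next pair of this class, estimate the difference at ωB97M-V/def2-TZVP by the one at M06-2X/def2-TZVP; eight times out of ten the two lie within 0.3 kcal/mol; in 106 of the 112 ranked pairs the lower member stays the same; one reaction energy alone shifts by 1.6 kcal/mol in the median, at least double the 0.1 kcal/mol of a difference; the 0.3 kcal/mol reflects how the differences scatter, not how accurate either level is. The rule, applied to this pair, misses by 0.3 kcal/mol, within the 0.3 kcal/mol allowed; at M06-2X/def2-TZVP the lower reaction energy belongs to the trifluoromethyl member; at ωB97M-V/def2-TZVP the call is too close.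

How often such an estimate holds was counted on some computed cases of the class; for further cases it may hold less often.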